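Take the reaction as drawn, `C/[CH:10]=[CH:1]/[CH2:4][O:9][c:8]1cc[c:7](C=O)[cH:3][cH:11]1>>C[C@H:10]([CH:1]=[CH2:4])[C@@H:11]1[C:8](=[O:9])C=C[C:7](C=O)=[CH:3]1`, and begin with the groups on the reacting atoms. What sits on O9? On one side you find the ring carbon C8, on the other the methylene carbon C4 of a butenyl chain, so this is an aryl ether. Walk along that chain: C4 is joined to C1, C1 carries a double bond to C10, and C10 carries the methyl group. Now look at the ring. C8 has C11 as a neighbour, a ring carbon with one hydrogen; C11 is bonded to C3, C3 is bonded to C7, and C7, across the ring from C8, carries the formyl group. The remaining two ring carbons bear no label.

Where has the chain gone on the product side? You see C10, the carbon with the methyl group, bonded to C11, and C4 is now a terminal methylene carbon, so the chain hangs from the ring by its other end. Thus C11-C10 forms and O9-C4 breaks. Inside the chain, C1-C10 drops to a single bond and C4-C1 rises to a double bond. The oxygen stays on the ring: C8-O9 rises to a double bond, which gives a ketone at C8. C11 now bears its hydrogen and the new branch, as C11-C8 and C11-C3 drop to single bonds. C3-C7 rises to a double bond, and the formyl group on C7 stands on it. All of these changes belong to the same step.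

What shape do the reacting atoms take at the saddle point? There C11, C10, C1, C4, O9 and C8 form a six-membered ring in a boat, and C11-C3 and C3-C7 lie outside it. How high is the barrier to this step?

Each number in a solvent rests on single points at the gas-phase geometries, in electronic energy at B3LYP-D3(BJ)/def2-SVP, and is set against the gas phase; the barrier is counted from the minimum at the reactant end of the path; up to 0.5 kcal/mol counts as about the same. For this rearrangement the calculation gives a barrier of 36.4 kcal/mol in the gas phase. For acetonitrile, the conductor-like model lowers the barrier by 2.8 kcal/mol; SMD lowers it by 1.8 kcal/mol. For toluene, the conductor-like model lowers the barrier by 1.4 kcal/mol; SMD lowers it by 0.4 kcal/mol: the second counts as about the same as in the gas phase. Of the two solvents in the conductor-like model, acetonitrile gives the lower barrier, by 1.4 kcal/mol. By charge is meant the IAO charge. The labelled atoms are the ether oxygen O9, the chain carbons C4, C1 and C10, and the ring carbons C8, C11, C3 and C7; at them C11-C10 forms, O9-C4 breaks, C8-O9, C4-C1 and C3-C7 gain double-bond character, and C1-C10, C11-C8 and C11-C3 drop to single bonds. Signs aside, the labelled atoms bear 0.21 e more charge at the transition state than at the reactant end of the path. Take 100 steps computed alike whose labelled atoms bear over 0.10 e more charge, signs aside, at the transition state: acetonitrile in the conductor-like model lowers the barrier in 64 of them, leaves it about the same in 20 and raises it in 16; this step is among the 64 with the lower barrier; in SMD acetonitrile lowers this step's barrier.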